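Two new bonds have to be made in `CCS/[CH:8]=[CH:1]/[CH:4]=[CH2:6].C[N:7]=[O:9]>>CCS[C@@H:8]1[CH:1]=[CH:4][CH2:6][O:9][N:7]1C`: C8-N7 forms and C6-O9 forms. As drawn, from left to right, this step is a hetero-Diels-Alder reaction of a diene with a heterodienophile.

The diene is `[CH2:6]=[CH:4]/[CH:1]=[CH:8]/SCC`, a chain of four carbons running C8, C1, C4, C6, with double bonds between C8 and C1 and between C4 and C6. C8, at one end of the chain, carries one hydrogen and an ethylthio group attached through its sulfur. C6, at the other end, is a methylene end with two hydrogens and no substituent. C1 and C4, the inner carbons, carry one hydrogen each. The heterodienophile is `C[N:7]=[O:9]`, nitrosomethane, in which N7 carries a methyl group and is joined to O9 by a double bond.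

Each end of the chain receives a different atom of the partner: the sulfur-bearing C8 is joined to N7, and the methylene carbon C6 is joined to O9. C8-C1 drops to a single bond. C4-C6 drops to a single bond. N7-O9 drops to a single bond. C1-C4 rises to a double bond. No bond is drawn as breaking, and the ethylthio and methyl groups pass into the product unchanged. At the saddle point the six reacting atoms form a ring, and the transition state is endo.

The product `CCS[C@@H:8]1[CH:1]=[CH:4][CH2:6][O:9][N:7]1C` holds one new six-membered ring, with nitrogen and oxygen adjacent and a double bond between the two inner carbons. C8 now bears sulfur, nitrogen, carbon and hydrogen and is drawn as a stereocentre; N7 bears the methyl group, C8 and O9; O9 links N7 to the methylene carbon C6.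

The geometries come from B3LYP-D3(BJ)/def2-SVP; the barriers, electronic energies in the gas phase, count from the separated molecules. 11.1 kcal/mol at B3LYP/def2-SVP, 3.1 kcal/mol at B3LYP-D3(BJ)/def2-SVP: this step's barrier moves by -8.0 kcal/mol between the two. In its class, 638 steps computed alike, the same change comes to -7.2 kcal/mol in the median and to between -8.9 kcal/mol and -6.0 kcal/mol in eight of ten: this step lies inside that span. For a next step of this class computed alike: add the class's median to the barrier at B3LYP/def2-SVP and allow for 1.7 kcal/mol: so near the sum came to the barrier at B3LYP-D3(BJ)/def2-SVP in eight of ten or more of these steps. For this step too the sum came within the allowance: 3.9 kcal/mol, 0.8 kcal/mol from its barrier at B3LYP-D3(BJ)/def2-SVP. With the geometries unchanged, a better level, ωB97M-V/def2-TZVP, gives this step a barrier of 12.8 kcal/mol.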